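`CC/[C:5](=[C:9](\C)[CH-:1][N+:7]#[C:4]C)[CH3:10]`

The single change between the two reactants sits on C5: `C[C:4]#[N+:7][CH-:1]/[C:9](C)=[C:5](\[CH3:10])CC` bears an ethyl group at that carbon, and `C[C:4]#[N+:7][CH-:1]/[C:9](C)=[C:5](\[CH3:10])c1ncco1` bears an oxazol-2-yl group in its place. The rest of the skeleton is common to both, including the methyl group on C5 that contains C10. The step, drawn for the ethyl member, is `CC/[C:5](=[C:9](\C)[CH-:1][N+:7]#[C:4]C)[CH3:10]>>CC[C:5](/[C:9](C)=[CH:1]\[N:7]=[CH:4]\C)=[CH2:10]`. H10 moves from C10 to C4, the carbon triply bonded to N7 in the reactant. H10-C10 breaks and H10-C4 forms, while C10-C5 rises to a double bond, C5-C9 drops to a single bond, C9-C1 rises to a double bond and C4-N7 drops to a double bond. The varied group stands directly next to C10, the carbon that gives up H10, and C4 lies four bonds from C5.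

What does the exchange of the ethyl group for the oxazol-2-yl group do to the barrier of this hydrogen shift? How do the two bonds to H10 compare between the members at the transition state, and where does each step end?

For the energies, the setting, unless another is named: electronic energy, ωB97M-V/def2-TZVP//B3LYP-D3(BJ)/def2-SVP, the gas phase, with a barrier measured from the minimum at the reactant end of the path. In the calculation, from the oxazol-2-yl member to the ethyl member the barrier in electronic energy above the minimum at the reactant end of the path at ωB97M-V/def2-TZVP//B3LYP-D3(BJ)/def2-SVP in the gas phase goes up by 1.5 kcal/mol, from 12.2 kcal/mol to 13.7 kcal/mol.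

The bond to ask about next is H10-C10, on the carbon beside the varied group, and then its partner H10-C4. How long are they at each saddle point? H10-C10 at the transition state of the ethyl member, 1.30 Å, is shorter than H10-C4, 1.44 Å. In the other member, H10-C4 at the transition state of the oxazol-2-yl member, 1.43 Å, is longer than H10-C10, 1.29 Å.

Progress along each bond is read from bond orders: the bond orders are of Wiberg's kind, in the IAO basis, at B3LYP-D3(BJ)/def2-SVP. At the transition state of the ethyl member, H10-C10 and H10-C4 are about equally far along, and at the transition state of the oxazol-2-yl member, H10-C10 and H10-C4 are about equally far along. Set side by side, the two members are about the same in the H10-C4 distance, the H10-C10 distance, the mean share of their change in bond order that the two forming and breaking bonds have made and the synchronicity, all at the transition state. As for the place of the saddle point on the path, the transition state is central in both members.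

Where does the step end? The reaction energy in electronic energy between the minima at the two ends of the path at ωB97M-V/def2-TZVP//B3LYP-D3(BJ)/def2-SVP in the gas phase for the oxazol-2-yl member, -24.3 kcal/mol, and that for the ethyl member, -23.7 kcal/mol, are about the same.

One further pair of barriers closes the comparison. The ethyl member has a barrier of 10.0 kcal/mol in electronic energy above the minimum at the reactant end of the path at B3LYP-D3(BJ)/def2-SVP in the gas phase for the ethyl member. The oxazol-2-yl member has a barrier of 9.9 kcal/mol in electronic energy above the minimum at the reactant end of the path at B3LYP-D3(BJ)/def2-SVP in the gas phase for the oxazol-2-yl member.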